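In `Cc1cccc([C:3]#[N+:1][S-:8])c1.OC[C:2]#[CH:7]>>Cc1cccc(-[c:3]2[n:1][s:8][c:2](CO)[cH:7]2)c1`, C3-C7 forms and S8-C2 forms, and those two new bonds are the whole of the job: as drawn, no bond breaks outright. C3-N1 and C7-C2, each drawn as a triple bond, end up as bonds of a ring.

The first molecule is `Cc1cccc([C:3]#[N+:1][S-:8])c1`. Its working end is a chain of three atoms: C3, triple-bonded to N1, with S8 attached to N1. N1 carries the formal plus charge and S8 the formal minus charge. C3 is the carbon that holds the benzene ring. That ring has one other group, a methyl, meta to the position that bears C3.

The second molecule is propargyl alcohol, `OC[C:2]#[CH:7]`. The two ends of its triple bond are different. C7 carries only a hydrogen. C2 carries a hydroxymethyl group, a methylene joined to a hydroxyl.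

The product is `Cc1cccc(-[c:3]2[n:1][s:8][c:2](CO)[cH:7]2)c1`, an isothiazole. Its ring has five atoms: one sulfur, one nitrogen and three carbons. Going round it, the order is C3, N1, S8, C2, C7, and back to C3. The nitrogen and the sulfur of the first molecule stay joined and sit side by side in the ring. The methyl-bearing benzene ring stays on C3, whose ring neighbours are N1 and C7. The hydroxymethyl group stays on C2, whose ring neighbours are S8 and C7, so it ends up next to the sulfur. C7 keeps its hydrogen and is the one ring carbon that has a hydrogen on it. The hydroxyl and the methyl come through as drawn in the starting molecules. Every atom of both molecules ends up in the one product.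

As drawn, this reaction is a 1,3-dipolar cycloaddition of a nitrile sulfide to an alkyne; a card of that class is counted over 41 such reactions that we have computed ourselves, each with a path that joins its two ends; all of them are computed here along the path that bonds the substituted carbon of the alkyne to the sulfur end of the dipole, and pair a nitrile sulfide with a terminal alkyne; this reaction, of which the same holds, is not among them. The level is ωB97M-V/def2-TZVP//B3LYP-D3(BJ)/def2-SVP in the gas phase, the energies are electronic, and a barrier counts from the separated molecules. The card's barriers have a median of 8.4 kcal/mol, which is the card's estimate for this reaction; eight of ten lie between 5.6 kcal/mol and 11.5 kcal/mol. The card's test on itself: each member is left out in turn and given the median of the others; the mean absolute error is 1.9 kcal/mol, and 44% of the estimates lie within two kcal/mol. This reaction's barrier from the calculation itself is 9.5 kcal/mol. This barrier lies inside the span in which eight of ten of the card's barriers lie. The estimate is 1.1 kcal/mol too low; this miss is smaller than the card's mean error, 1.9 kcal/mol. At the saddle point, for C3-C7 eight of ten of the card's reactions have 2.16 Å to 2.36 Å; their median, the estimate, is 2.24 Å, and the calculation gives 2.27 Å, 0.03 Å from it; for S8-C2 eight of ten of the card's reactions have 2.71 Å to 3.32 Å; their median, the estimate, is 2.85 Å, and the calculation gives 2.78 Å, 0.07 Å from it. Which of the two forming bonds is the longer, the estimate has right: S8-C2. As judged by how far its bonds have changed, the saddle point is early.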